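What number should I quote as the barrier of this step, `C[Si:8][N:2]1CCOCC1.CC[SiH3:1]>>CC[SiH2:1][Si@@H:8](C)[N:2]1CCOCC1`?

Start with the bonds. Two have to form and one has to break: Si8-Si1 and Si8-H1 form, and Si1-H1 breaks. Read the structures on each side. On the left, Si8 carries a methyl group and N2, and N2 belongs to a six-membered ring that also holds an oxygen atom. Si1 carries an ethyl group and three hydrogens, H1 among them. On the right, Si8 has four neighbours: the methyl carbon, N2, Si1 and the former H1. The step drawn here, read from left to right, is an insertion of a silylene into the Si-H bond of a hydrosilane. The silylene in this step bears a group bonded through nitrogen on its silicon.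

Your question is a good one, because a single saddle point can be quoted as several numbers, all of them correct. So what is open? From which starting point is the climb counted? What do the same structures give at other levels of theory? What does a continuum solvent do to the number? Let us take these in turn.

We need a convention before any energy: unless something else is named, an energy here is an electronic energy at ωB97M-V/def2-TZVP on geometries from B3LYP-D3(BJ)/def2-SVP in the gas phase and a barrier is counted from the separated molecules. On that footing the step has a barrier that comes to 11.5 kcal/mol in electronic energy above the separated molecules at ωB97M-V/def2-TZVP//B3LYP-D3(BJ)/def2-SVP in the gas phase.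

Two partners can also meet before they react, and the minimum they form is a second starting point. The same saddle point has a barrier that comes to 14.9 kcal/mol in electronic energy above the complex of the two partners at ωB97M-V/def2-TZVP//B3LYP-D3(BJ)/def2-SVP in the gas phase. How far apart do the two zeros lie on the level of the geometries? Counted from the complex of the two partners the barrier in electronic energy at B3LYP-D3(BJ)/def2-SVP in the gas phase is 5.1 kcal/mol higher than counted from the separated molecules. The depth of the complex is no sharp number here: in a double-zeta basis close partners borrow each other's basis functions, and that lowers both the complex and the transition state by a few kcal/mol against the separated molecules.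

Now keep the structures and the zero, and change the level. Level after level on the same structures (the saddle point and the minima on both sides, from B3LYP-D3(BJ)/def2-SVP), the barrier in electronic energy above the separated molecules in the gas phase reads 11.8 kcal/mol at B3LYP-D3(BJ)/def2-SVP, 20.2 kcal/mol at B3LYP/6-31G(d), 10.7 kcal/mol at ωB97X-D/def2-SVP, 10.1 kcal/mol at ωB97X-D/def2-TZVP and 11.5 kcal/mol at ωB97M-V/def2-TZVP. Go through the shifts one at a time. Set against B3LYP-D3(BJ)/def2-SVP, B3LYP/6-31G(d)//B3LYP-D3(BJ)/def2-SVP raises the barrier, counted from the separated molecules, by 8.4 kcal/mol; both barriers are in electronic energy in the gas phase. Next, set against B3LYP-D3(BJ)/def2-SVP, ωB97X-D/def2-SVP//B3LYP-D3(BJ)/def2-SVP lowers the barrier, counted from the separated molecules, by 1.1 kcal/mol; both barriers are in electronic energy in the gas phase. Then, set against B3LYP-D3(BJ)/def2-SVP, ωB97X-D/def2-TZVP//B3LYP-D3(BJ)/def2-SVP lowers the barrier, counted from the separated molecules, by 1.7 kcal/mol; both barriers are in electronic energy in the gas phase.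

What about a continuum solvent? Take the two models of one solvent in turn, then those of the other. At B3LYP-D3(BJ)/def2-SVP, in electronic energy, a conductor-like polarizable continuum model of acetonitrile in place of the gas phase moves the barrier, counted from the separated molecules, by 0.7 kcal/mol: the two values count as about the same. With the second model, at B3LYP-D3(BJ)/def2-SVP, in electronic energy, the SMD (solvation model based on density) continuum model of acetonitrile in place of the gas phase raises the barrier, counted from the separated molecules, by 1.5 kcal/mol. For the other solvent, at B3LYP-D3(BJ)/def2-SVP, in electronic energy, a conductor-like polarizable continuum model of toluene in place of the gas phase moves the barrier, counted from the separated molecules, by 0.4 kcal/mol: the two values count as about the same. With its second model, at B3LYP-D3(BJ)/def2-SVP, in electronic energy, the SMD (solvation model based on density) continuum model of toluene in place of the gas phase raises the barrier, counted from the separated molecules, by 1.4 kcal/mol.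

Where does the step lead? It ends at `CC[SiH2:1][Si@@H:8](C)[N:2]1CCOCC1`, with Si8 bonded to both Si1 and the former H1. The step has a reaction energy that comes to -29.8 kcal/mol in electronic energy between the minima at the two ends of the path at ωB97M-V/def2-TZVP//B3LYP-D3(BJ)/def2-SVP in the gas phase. The path has a reaction energy that comes to -28.9 kcal/mol in electronic energy between the minima at the two ends of the path at B3LYP-D3(BJ)/def2-SVP in the gas phase.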